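Problem as set: take `C[NH+:6]([O-:4])[CH3:7]>>C[NH:6][O:4][CH3:7]`, where a methyl group bonded to nitrogen in the reactant is bonded to the neighbouring oxygen in the product. How high is the barrier, and what is the reaction energy? On the convention: energies are given in electronic energy at B3LYP-D3/TZVP in the gas phase, unless something else is named, and a barrier is counted from the reactant as the data set optimised it on its own. The saddle point and the energies, at B3LYP-D3/TZVP, come from the RGD1 data set, which assigned the saddle point to this reaction with a trained classifier and reports no path followed from it at a DFT level; ours, on the data set's geometries, are the bond orders and charges, at B3LYP-D3(BJ)/def2-SVP. The data set lists this step in the opposite direction: the side told here as the reactant is the one that it lists as the product, and the barrier told here is counted from the data set's own energies of the saddle point and of that side.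

Solution, for my own later reading. I read the structures before anything else. The reactant `C[NH+:6]([CH3:7])[O-:4]` has a nitrogen N6 that carries a formal positive charge, one hydrogen, two methyl groups and the oxygen O4, which carries the formal negative charge. The product `C[NH:6][O:4][CH3:7]` has no formal charges. N6 keeps its hydrogen and one methyl group, O4 is bonded to N6 on both sides of the arrow, and the methyl carbon C7 is bonded to O4. Two bonds change, nothing else. C7-N6 breaks. C7-O4 forms. N6 and O4 are bonded to each other. The three reacting atoms N6, O4 and C7 make a three-membered ring at the saddle point.

The questions to answer are these: how long are the two partial bonds to C7 at the saddle point, how far has each changed, and what does the arrangement cost?

What would one say from the structures alone? The forecaster reasoned that a methyl carbon has no orbital suited to bonding to both neighbours at once. It reasoned that the carbon would have to become nearly planar and cation-like. The forecaster argued that the oxygen lone pair would have to reach the back of a carbon whose leaving group is the very atom that the oxygen is bonded to. It thought that no substituent would stabilise the migrating methyl, and it expected only weak inductive help from the other groups on nitrogen. The forecaster concluded that the barrier should be high in spite of the charge separation that the product gets rid of. For the geometry, the forecaster pictured the carbon roughly equidistant from both atoms, and it expected both partial bonds to be stretched beyond normal single bonds. It guessed that the bond to nitrogen would be marginally the shorter one.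

Now the geometry from the calculation. The saddle point shows C7-N6 at 1.80 Å and C7-O4 at 1.89 Å at the transition state. On the breaking bond: the forecast of 1.94 Å for C7-N6 came out 0.14 Å too long, which counts as a hit. On the forming bond: the forecast of 1.98 Å for C7-O4 came out 0.09 Å too long, which counts as a hit.

Next, how far each bond has changed. A note on terms: by bond order is meant the Wiberg bond order in the IAO basis, by charge the IAO charge, at B3LYP-D3(BJ)/def2-SVP on the data set's geometries. The calculation gives C7-N6 with a bond order of 0.51 at the transition state and C7-O4 with a bond order of 0.42. In shares of the change, C7-N6 has made 46% of its change in bond order, and C7-O4 has made 38% of its change in bond order. As one figure for both, on average the two forming and breaking bonds stand at 42% of their change in bond order. On where that places the saddle point: the transition state is central.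

The charges are worth a look too, given the cation-like picture of the methyl carbon above. The calculation puts -0.15 e on C7 at the transition state, alongside -0.08 e on N6 and -0.57 e on O4.

Then the cost of the three-membered arrangement. The calculation gives a barrier in electronic energy at B3LYP-D3/TZVP in the gas phase (above the reactant as the data set optimised it on its own) that comes to 61.4 kcal/mol. On the height of the barrier: the blind forecast of 40.0 kcal/mol for the barrier in electronic energy at B3LYP-D3/TZVP in the gas phase (above the reactant as the data set optimised it on its own) came out 21.4 kcal/mol too low.

Last, the balance between the two sides. The calculation gives a reaction energy of -12.0 kcal/mol in electronic energy at B3LYP-D3/TZVP in the gas phase (between the molecules of the two sides, each as the data set optimised it on its own). For the way back, from the neutral product, it gives a reverse barrier of 73.4 kcal/mol in electronic energy at B3LYP-D3/TZVP in the gas phase (above the product as the data set optimised it on its own).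

Answer: a barrier of 61.4 kcal/mol in electronic energy at B3LYP-D3/TZVP in the gas phase (above the reactant as the data set optimised it on its own); a reaction energy of -12.0 kcal/mol in electronic energy at B3LYP-D3/TZVP in the gas phase (between the molecules of the two sides, each as the data set optimised it on its own).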